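`c1ccc[c:1](c1)[C:4]([N:2]([CH2:5]C(O)=O)[c:7]1[c:6](C(O)=O)[nH]c2c1c(Cl)cc(Cl)c2)=[O:3]`
`[N:12]([c:8]1[cH:14]cccc1)([C:13](=[O:11])[c:9]1n(C)c2c(cc(cc2)O)c1)[CH2:10]CCC`

A: Start at the moving part, the bond from carbonyl carbon to amide nitrogen: C4-N2 in `c1ccc[c:1](c1)[C:4]([N:2]([CH2:5]C(O)=O)[c:7]1[c:6](C(O)=O)[nH]c2c1c(Cl)cc(Cl)c2)=[O:3]`, case A, and C13-N12 in `[N:12]([c:8]1[cH:14]cccc1)([C:13](=[O:11])[c:9]1n(C)c2c(cc(cc2)O)c1)[CH2:10]CCC`, case B.

B: A neural network potential named OrbMol v2 gave energies and geometries.

A: Read the drawings first. Each amide nitrogen carries three carbons: the carbonyl carbon, a chain carbon and a ring carbon. Each carbonyl carbon carries an aromatic ring besides its oxygen. Each shows a turn around the carbon-nitrogen bond in an N-aryl amide.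

B: The partners differ. On N2 sit C5, the methylene of an acetic acid arm, and C7, a carbon in the five-membered ring of an indole. That indole has a carboxylic acid on the neighbouring C6 and chlorine atoms on its benzene ring. C4 carries an unsubstituted phenyl ring through C1.

A: Case B swaps those roles. On N12 sit C10, the first carbon of a butyl chain, and C8, a carbon of an unsubstituted phenyl ring. C13 carries an indole through C9, a carbon beside the ring nitrogen. That ring nitrogen holds a methyl group, and a hydroxyl group sits on the benzene ring.

B: Which group faces O3 in case A?

A: The side of O3 of case A is held by C5 in the first minimum and by C7 in the second minimum. At the transition state both groups on N2 of case A lean toward O3, one on each face of the carbonyl plane.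

B: Give me the torsions.

A: The torsion angle O3-C4-N2-C5 of case A reads 61° at the transition state, against about -10° in the first minimum and about 165° in the second minimum. In the first minimum the torsion O3-C4-N2-C7 of case A is about -160°, at the transition state -73°, in the second minimum about -5°.

B: And the axis bond itself?

A: C4-N2 of case A moves from 1.39 Å through 1.46 Å at the transition state to 1.38 Å. At the saddle point the angle sum at N2 of case A comes to about 340°; it is 355° in the first minimum and 359° in the second minimum.

B: Do the neighbours take part?

A: The group joined through C4-C1 of case A turns as well. C4-C1 of case A reads 1.49 Å at the transition state, against 1.50 Å in the first minimum and 1.50 Å in the second minimum. The twist about N2-C7 (zero when flat) of case A is about 85° in the first minimum, about 70° at the saddle point and about 70° in the second minimum.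

B: Now the other drawing. Which group faces O11?

A: In the first minimum C10 of case B stands on the side of O11, and in the second minimum C8 does. At the saddle point C10 and C8 of case B straddle the carbonyl plane and lean toward O11. The torsion angle O11-C13-N12-C10 of case B is about 5° in the first minimum, 75° at the transition state and about 160° in the second minimum. The torsion angle O11-C13-N12-C8 of case B is about -160° in the first minimum, -76° at the saddle and about -5° in the second minimum.

B: What happens at the centre of the motion?

A: C13-N12 of case B goes from 1.37 Å in the first minimum to 1.44 Å in the transition state and to 1.37 Å in the second minimum. The sum of the three bond angles at N12 of case B goes from 358° in the first minimum to about 355° in the transition state and to 359° in the second minimum.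

B: What else moves?

A: The group joined through C13-C9 of case B turns as well. C13-C9 of case B goes from 1.49 Å in the first minimum to 1.46 Å at the saddle point and to 1.49 Å in the second minimum. N12-C8 of case B turns as well on the way. In the first minimum the twist about N12-C8 (zero when flat) of case B is about 65°, at the transition state about 15°, in the second minimum about 40°.

B: OrbMol v2 was trained to match ωB97M-V in def2-TZVPD.

A: With the geometry in hand, take the energies.

B: The measure is gas-phase electronic energy, from the starting form.

A: The calculation finds a climb of 18.1 kcal/mol to the saddle point for case A and a 12.6 kcal/mol barrier for case B.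

B: Each barrier comes from one starting conformer only.

A: End minus start of case A comes to 0.5 kcal/mol, and the two count as level. The step of case B ends 3.9 kcal/mol above its start.

B: Case B passes over a barrier 5.5 kcal/mol lower than that of case A.

A: Read the drawings once again: N2 holds the indole with its acid, N12 holds the phenyl ring, and the carbonyl partners swap.

B: These molecules differ in more than the groups beside the axis.

A: Add to that a return barrier of case B of 8.7 kcal/mol.

B: A single saddle point was found per molecule, and others may exist.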